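`CO[C:1]1=[CH:3][C:4](=O)[C@@H:5]1CC#N>>CO/[C:1]([CH:3]=[C:4]=O)=[CH:5]/CC#N`

`CO[C:1]1=[CH:3][C:4](=O)[C@@H:5]1C(C)C>>CO/[C:1]([CH:3]=[C:4]=O)=[CH:5]/C(C)C`

The pair shown is made of two reactions of a single class: from left to right as drawn, an electrocyclic ring opening of a cyclobutenone to a vinylketene each time.

Both the cyanomethyl member and the isopropyl member have on the left-hand side a four-membered carbocycle that carries a methoxy group and a carbonyl group, and on the right-hand side an open chain with no ring. In the ring on the left, the atoms run C1, C3, C4, C5 and back to C1. C1 bears the methoxy group, C3 a hydrogen, C4 the carbonyl oxygen, and C5 a hydrogen and the varied group. For both members, C4-C5 breaks. C3-C1 drops to a single bond. C4-C3 rises to a double bond, and this gives the ketene unit, with C3, C4 and the oxygen in one line of double bonds on the right-hand side. C1-C5 rises to a double bond as well. The one group changed from member to member stands on C5: a cyanomethyl group, bonded through its methylene carbon, in the cyanomethyl member, and an isopropyl group, bonded through its methine carbon, in the isopropyl member. C5 is thus itself an atom whose bonds change. On the left-hand side it is one end of C4-C5, and on the right-hand side it is one end of C1-C5.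

A reaction energy is, for both members, the difference between the reactant and the product, each at its lowest located minimum, left-hand side subtracted from right-hand side; the four reaction energies are electronic energies, computed at B3LYP-D3(BJ)/def2-SVP; which member has the lower, that is the more negative, reaction energy is said only for differences above 1.0 kcal/mol; the structures of reactants and products were optimised once, in the gas phase, and both media use them.

The cyanomethyl member has a reaction energy of 2.2 kcal/mol in the gas phase, the isopropyl member one of 3.6 kcal/mol: a difference of 1.4 kcal/mol, and the cyanomethyl member lies lower.

For the reaction energy in a conductor-like polarizable continuum model of toluene the calculation returns 3.8 kcal/mol for the cyanomethyl member and 5.3 kcal/mol for the isopropyl member; the two differ by 1.5 kcal/mol, with the cyanomethyl member the lower.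

The difference, the isopropyl member's reaction energy less the cyanomethyl member's, is what a formal exchange would cost or give: the isopropyl member's reaction forwards together with the cyanomethyl member's backwards.

From the gas phase to the conductor-like model of toluene, +1.6 kcal/mol is the shift of the cyanomethyl member's reaction energy and +1.7 kcal/mol that of the isopropyl member's; the difference between the two changes by 0.1 kcal/mol, from +1.4 kcal/mol to +1.5 kcal/mol.

From 256 reactions of this class 275 pairs were formed and counted: a pair's difference changes by a median of 0.3 kcal/mol, against 1.0 kcal/mol for a reaction energy alone, both as sizes; in eight pairs out of ten the change is 0.5 kcal/mol or less; ranking is possible in the gas phase for 198 pairs: in the conductor-like model of toluene the ranking comes out the same in 188, opposite in none, too close to call in 10; this pair was itself counted.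

Looking ahead to the next pair of this class, the difference in the conductor-like model of toluene can be put equal to the one in the gas phase, a rule that is off by 0.5 kcal/mol or less eight times out of ten; the ranking is kept in 188 of 198 ranked pairs; single reaction energies are shifted at least twice as much, 1.0 kcal/mol against 0.3 kcal/mol in the median; whether the continuum model is right in itself, these counts do not say.

For this pair the rule is off by 0.1 kcal/mol, a miss within the 0.5 kcal/mol that covers eight pairs in ten; the ranking is the same both times: the cyanomethyl member lies lower in the gas phase and in the conductor-like model of toluene.

How often such an estimate holds was counted on some computed cases of the class; for further cases it may hold less often.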